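The drawing shows the groups around the reacting atoms: `[C@]1(OC)(c2[c:2]c(OC[CH:1]=[CH2:3])ccc2O)C=C(CC/C=C(/CCC=C(C)C)C)C(O1)=O>>O=C1O[C@](C=C1CC/C=C(/CCC=C(C)C)C)(OC)c1c(ccc2OC[C@H:1]([c:2]21)[CH2:3])O`. In the reactant C2 is a ring carbon that bears the unpaired electron. One ring neighbour of C2 carries the allyloxy oxygen, and the other carries the lactone carbon that also holds a methoxy group. C1 is the inner alkene carbon of the allyl group, and C3 is its terminal methylene. What happens here is an attack of an aryl radical on an allyl group that closes a five-membered ring. The new bond is C1-C2, and C3-C1 becomes single.

From these structures the forecaster reasoned that an aryl radical is very reactive. Its unpaired electron was thought to have strong s character and no delocalisation. The forecaster expected the step to trade a pi bond for a strong bond to a ring carbon. It reasoned that this would mean an early transition state. The forecaster expected a long forming bond there. The forecaster reasoned that a closure within one molecule would freeze only a few rotors. It expected this loss and the zero-point changes to add to the barrier in free energy.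

The optimised transition state has C1-C2 measuring 2.32 Å at the saddle and a C3-C1 distance of 1.34 Å at the saddle point. Next to that stand a C3-C1 distance of 1.32 Å at the reactant end and a C3-C1 distance of 1.49 Å in the path's last minimum. The blind guess of 2.30 Å for C1-C2 at the saddle point is 0.02 Å shorter than the calculated value.

Both energies and geometries come from a neural network potential, OrbMol v2. For the energies, the scale is gas-phase free energy (low modes after Grimme, at 298 K and 1 atm), from the minimum on the reactant side. The closure has a 2.6 kcal/mol barrier. The blind forecast of 6.0 kcal/mol for the barrier lies 3.4 kcal/mol over the calculated value. For the balance of the whole step, the computation yields a -31.8 kcal/mol reaction energy, from start to end of the path. The path was followed from a single starting conformer. The potential imitates ωB97M-V in def2-TZVPD.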